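`CC(=O)Oc1ccccc1-[c:1]1[n:7][n:3][n:9](C)[n:8]1`

Question: which bonds separate the two sides of the step drawn below, and what stands at its reacting atoms?

Answer: a methyl group sits on N9 and a benzene ring sits on C1, and that benzene ring carries an acetoxy group on the ring carbon next to the one bound to C1. The step as drawn is `CC(=O)Oc1ccccc1-[c:1]1[n:7][n:3][n:9](C)[n:8]1>>CC(=O)Oc1ccccc1[C:1]#[N+:8][N-:9]C.[N:7]#[N:3]`. The step drawn here, read from left to right, is a loss of dinitrogen from a 2-substituted tetrazole to a nitrile imine.

The reactant `CC(=O)Oc1ccccc1-[c:1]1[n:7][n:3][n:9](C)[n:8]1` holds a five-membered ring of one carbon and four nitrogen atoms, in the sequence C1, N7, N3, N9, N8, with N8 bound back to C1. No atom of this ring bears a formal charge as drawn. The product side holds two separate molecules. One is dinitrogen, `[N:7]#[N:3]`, made of N7 and N3 alone. The other is the nitrile imine `C[N-:9][N+:8]#[C:1]c1ccccc1OC(C)=O`, with an open chain of C1, N8 and N9 in place of the ring. In this chain N8 bears a formal positive charge and N9 a formal negative charge. C1 has two partners, the benzene ring and N8, and N9 has two as well, N8 and the methyl group.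

Two bonds of the ring break: C1-N7 is lost, and N9-N3 is lost. No bond on the product side joins a pair of atoms that was apart in the reactant. The product side instead draws two triple bonds, C1-N8 and N3-N7, and both of these atom pairs are ring neighbours in the reactant.

The two levels differ in how the energy is computed, not in the structures: the geometries are those of B3LYP-D3(BJ)/def2-SVP; by reaction energy is meant the difference between the separate, relaxed molecules of the two sides; all energies are electronic energies in the gas phase. For this step the calculation gives a reaction energy of 22.0 kcal/mol at B3LYP/def2-SVP and of 24.3 kcal/mol at B3LYP-D3(BJ)/def2-SVP; that is a shift of +2.3 kcal/mol. In this class, with 274 steps counted, the shift has its median at +3.6 kcal/mol; +2.9 kcal/mol to +4.3 kcal/mol holds eight of ten; among those counted, this step lies under that span. For a further step of this class, the estimate of the reaction energy at B3LYP-D3(BJ)/def2-SVP is the value at B3LYP/def2-SVP plus 3.6 kcal/mol, allowing 0.7 kcal/mol, as far as that span reaches from the median; what the margin covers is the shift's spread among the counted steps, not the error of either level. Applied to this step, the rule turns 22.0 kcal/mol into 25.6 kcal/mol (plus 3.6 kcal/mol), against 24.3 kcal/mol at B3LYP-D3(BJ)/def2-SVP, a gap of 1.3 kcal/mol, outside the margin.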